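The forecaster could see the structures and which bonds change, and could see no number of the calculation. The step as drawn is `[CH2:6]=[CH:2][CH2:9][O:1][C:8]([C@@]1(CC2O[C@]3(C[C@@H](C=2C1=O)[C@H](CC)C)[C@@H]1C[C@@H](C1(C)C)CC3)OC)=[CH2:7]>>O(C)[C@]1(CC2=C(C1=O)[C@@H]([C@@H](C)CC)C[C@@]1(O2)[C@H]2C([C@@H](CC1)C2)(C)C)[C:8]([CH2:7][CH2:6][CH:2]=[CH2:9])=[O:1]`.

In kind, the step is a Claisen shift of an allyl enol ether.

Reading the drawing as a synthetic chemist would, O1 in the reactant joins two carbons. One is C8, which has a double bond to the methylene carbon C7. The other is C9, the methylene of an allyl group whose double bond runs between C2 and C6. C8 also carries the ring carbon that bears the methoxy group, and that ring carbon sits next to the ring ketone. In the product, O1 is a ketone oxygen on C8, and the side chain runs through C7 and C6 to C2, with a terminal double bond between C2 and C9. One bond forms and one breaks: C6-C7 forms and C9-O1 breaks. Meanwhile C8-C7 becomes a single bond, O1-C8 turns into a double bond, C2-C9 turns into a double bond and C6-C2 becomes a single bond.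

The forecaster judged this barrier against that of the parent ether. It reasoned that the allyl part carries no substituent, so that no penalty would fall on the forming bond. The forecaster argued that the one substituent on the vinyl part, at C8, should lower the barrier somewhat. That group should stabilise the developing carbonyl character. The nearby ketone and methoxy group might help slightly by making the enol ether oxygen a better leaving partner. The polycyclic remainder was thought to be a spectator. The forecaster concluded that the barrier should come out a little under the parent value. For the geometry it expected a dissociative transition state, with C9-O1 stretched a little beyond the parent value on account of the substitution at C8. The forming C6-C7 bond should be long.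

Now for the calculation.

Behind both geometries and energies stands the neural network potential OrbMol v2.

Gas-phase electronic energy is meant, counted from the path's first minimum.

The calculation returns a barrier that comes to 28.1 kcal/mol. The blind forecast of 27.0 kcal/mol for the barrier lies 1.1 kcal/mol under the calculated value. The step as a whole carries a reaction energy of -22.9 kcal/mol between the path's two minima. The barrier comes from one starting conformer.

Next comes the look of the saddle point. The bond orders are Wiberg's, from GFN2-xTB. On the vinyl side, the saddle point shows a C8-C7 bond order of 1.50 at the transition state and an O1-C8 bond order of 1.35. The allyl side has a C2-C9 bond order of 1.37 and a C6-C2 bond order of 1.55. The two bonds that form and break come in at a C6-C7 bond order of 0.33 and a C9-O1 bond order of 0.46.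

Lengths are what a chemist can picture most easily. The ether bond in the reactant has C9-O1 at 1.42 Å in the path's first minimum, and the saddle point has C9-O1 of length 1.88 Å at the transition state. The forecast of 1.98 Å for C9-O1 is 0.10 Å longer than the calculated value. For the new carbon-carbon bond, the product has C6-C7 measuring 1.54 Å in the path's last minimum, and the saddle point has C6-C7 of length 2.23 Å at the saddle. The guess of 2.30 Å for C6-C7 is 0.07 Å longer than the calculated value. The potential approximates ωB97M-V/def2-TZVPD. The energy of the saddle point was lowered by three tenths of a kcal/mol, to agree with DFT on like steps.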